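How high is the barrier when a ruthenium complex meets an aryl chloromethyl ketone in the step drawn here? The drawing gives both partners and both products: `CC(=O)NC[C@H]1CN(c2ccc([C:4](CCl)=[O:3])cc2)C(=O)O1.[RuH:1]<-1<-2<-3<-4<-5<-6([O]CC[NH:5]1C)<-[cH]1[c]6(C)[cH]2[cH]3[c]5(C(C)C)[cH]14>>CC(=O)NC[C@H]1CN(c2ccc([C@@H:4](CCl)[OH:3])cc2)C(=O)O1.[Ru:1]<-1<-2<-3<-4<-56(<-[cH]7[c]1([cH]5[cH]2[c]4([cH]73)C(C)C)C)[O]CC[N:5]6C`. The drawing shows a transfer of two hydrogens, one from ruthenium and one from nitrogen, to a carbonyl group. In the starting complex Ru1 bears cymene and an amino alkoxide; H1 sits on Ru1, H5 sits on N5, and N5 also carries a methyl group, with an ethylene bridge joining it to the alkoxide oxygen and closing a chelate ring at the metal. Geometries and energies were produced by OrbMol v2, which is a neural network potential. In the other partner, O3 is the carbonyl oxygen on C4, and C4 also carries a chloromethyl group and an aromatic ring; that ring bears, para to C4, the nitrogen of an oxazolidinone, whose own ring holds an acetamidomethyl group. As drawn, C4-H1 and O3-H5 form, and Ru1-H1 and N5-H5 break. At the start and at the end the two drawn molecules lie together as a single complex. The aromatic ring on C4 faces the ring ligand of Ru1, and the opposite arrangement was not computed.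

The forecaster saw the structures, the type of step, the method and a remark on the start, but no number. The forecaster judged the metal hydride electron rich, with the ring ligand and the alkoxide arm pushing density onto ruthenium and leaving H1 strongly hydridic. It reasoned that H5 already bonded to O3 in the starting complex, anchoring and activating the carbonyl, and that the chloromethyl group made C4 more electrophilic and favoured an early saddle point, while the para nitrogen offset only a little of that activation. It expected a favourable contact between the two rings to stabilise the saddle point, with the starting minimum sharing part of the gain. It also expected a concerted but asynchronous transfer, in which the hydride moved ahead of the proton, H5 stayed largely on N5 until late, and the hydrogen bond held the negative charge developing on O3. It reasoned that the barrier, with that hydrogen bond already present, measured mainly the shift of the hydride from metal to carbon, and it judged this cost modest in the gas phase. It concluded that an early saddle point left H1 still far from C4 and stretched its contact with Ru1 only moderately, the metal keeping substantial hold on the hydrogen in flight.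

OrbMol v2 aims to copy ωB97M-V/def2-TZVPD, and a small network taught at this level on like steps corrected the electronic energies. Zero-point energy is missing from the electronic energies, while a hydrogen moves in this step. Barriers count from the starting minimum, as gas-phase electronic energy. The transfer faces a 10.7 kcal/mol barrier. A single arrangement and conformer of the partners was followed, and a lower one may exist. On the barrier the forecaster gave 7.0 kcal/mol, which is 3.7 kcal/mol too low. End minus start comes to 0.1 kcal/mol, and the two count as level.

The geometry comes next, beginning with the atoms in flight and ending with the frame around them. At the transition state the hydride lies nearer to carbon than to the metal but still bridges both, and the proton is on the move. C4-H1 is 1.20 Å at the saddle point, and the guess for C4-H1 at the saddle, 1.60 Å, ended up 0.40 Å too long. Ru1-H1 is 2.01 Å at the transition state; for Ru1-H1 at the saddle point the guess stood at 1.72 Å, 0.29 Å too short. O3-H5 is 1.39 Å in the transition state, and at the saddle point N5-H5 stands at 1.13 Å. The angle Ru1-H1-C4 is 150° at the saddle, and the angle N5-H5-O3 measures 171° in the transition state. O3-C4 reads 1.32 Å in the transition structure, and Ru1-N5 measures 2.11 Å at the saddle point. No bond lengths are given for the start and the end, as too few were checked. A stop on the way, at an ion pair in which only the hydride has moved, is not ruled out by this method, and it would mean a second saddle point.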